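Question: for the step `c1cccc(c1F)-n1c2c([nH]c1=O)cc(/[NH+:4]=[C:2](/C)c1ccc(cc1)F)cn2.c1[nH:5][c:9]([cH:7]c1)C.c1ccccc1OP(=O)(Oc1ccccc1)[O-]>>c1nc2n(-c3ccccc3F)c([nH]c2cc1[NH:4][C@:2](c1ccc(F)cc1)([C@H:7]1[C:9](=[NH+:5]C=C1)C)C)=O.c1(ccccc1)OP(Oc1ccccc1)(=O)[O-]`, how high is the barrier and how long is C2-C7 at the saddle?

The forecaster's first thought on seeing the structures was that C7 of the pyrrole would attack the electrophilic carbon C2 of the substrate. It expected the pyrrole ring to become a cation with its charge shared between N5 and C9. The forecaster reasoned that the diphenyl phosphate would stay a spectator counterion beside N4. Conjugation with the fluorophenyl ring should lower the electrophilicity of C2 somewhat. The forecaster argued that a tight ion pair would temper C2 further and might partly pull the proton back from N4. The transition state should then have to pay for charge migrating away from that tight contact and for dearomatisation. The forecaster thought that the fully substituted centre forming at C2 would add to those costs. It reasoned that the methyl group on C9 should help to stabilise the developing cation, and that pyrrole would be a very electron-rich nucleophile even at its less reactive beta position. The forecaster judged that these items would balance out at one definite barrier. It argued that the strongly electrophilic partner and the substitution at C2 would speak against a very short forming bond. The forecaster pictured substantial but incomplete bonding between C2 and C7 in the transition structure.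

As drawn, the step is an addition of an indole or pyrrole to an iminium ion, with a phosphate beside both.

In the drawn product C2-C7 is a new bond, C2-N4 is a single bond and C9-N5 is a double bond.

OrbMol v2 (a neural network potential) yielded the energies and structures. Barriers count from the path's first minimum, as gas-phase electronic energy, unless noted; at the start of the path the molecules form a single complex.

The climb to the saddle point comes out as a barrier of 18.5 kcal/mol. The blind guess of 16.0 kcal/mol for the barrier proved 2.5 kcal/mol too low. For the product side the calculation shows a reaction energy of 13.4 kcal/mol, between the minima at either end, with the products still together as an ion pair. The new bond there stands as C2-C7 at 1.59 Å at the path's product end. The barrier comes from one initial conformer.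

Bond orders are Wiberg values, taken from GFN2-xTB. The two bonds at C2 come with a C2-C7 bond order of 0.51 in the transition structure and a C2-N4 bond order of 1.25. In the pyrrole ring the figures are a C7-C9 bond order of 1.18 and a C9-N5 bond order of 1.47. The forming bond itself appears as C2-C7 at 1.93 Å in the transition state. The guess of 2.05 Å for C2-C7 proved 0.12 Å too long. The potential approximates ωB97M-V with def2-TZVPD. To agree with DFT on steps of this kind, the energy of the saddle point was raised by four tenths of a kcal/mol.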